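In `C/[C:2](=[N:5]/[CH3:4])[CH:3]=O` the nitrogen N5 carries the methyl group C4, and the carbon C2, double-bonded to N5, carries a second methyl group. C2 is also joined to C3, the carbon of a formyl group. The reaction as drawn is `C/[C:2](=[N:5]/[CH3:4])[CH:3]=O>>O=[CH:3][CH3:4].C[C:2]#[N:5]`. C4-C3 forms, C2-C3 and C4-N5 break, and C2-N5 rises to a triple bond. The reacting atoms C2, C3, C4 and N5 form a ring of four atoms at the transition state.

What should such a step cost? The forecaster reasoned that moving a saturated carbon through a ring of four atoms would be costly. It pictured C4 partly bonded to N5 and C3 at once.

Which bond should go first? The forecaster expected C4-N5 to lengthen first and C2-C3 to weaken later. It argued that premature scission of C2-C3 would leave an unstabilized formyl fragment. It concluded that this lag would make the path run in two stages. It judged that the transition state would be central because the passage of the methyl would be the expensive motion.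

For the numbers that come next, the level is B3LYP-D3(BJ)/def2-SVP in the gas phase and the energies are given in electronic energy, unless something else is named; a barrier is counted from the minimum at the reactant end of the path. Bond orders are Wiberg bond orders in the IAO basis and charges are IAO charges. Start with C4 and its bonds to N5 and C3, with C2-C3 beside them. At 3% of the stretch of the path in which the bonds change the electronic energy at B3LYP-D3(BJ)/def2-SVP in the gas phase is 33.0 kcal/mol above the minimum at the reactant end of the path, with C4-C3 at 2.43 Å (bond order 0.04), C2-C3 at 1.48 Å (0.95), C4-N5 at 1.72 Å (0.93).

Where does the transition state lie? The transition state lies at 56% of the stretch of the path in which the bonds change. At the transition state, C4-C3 is further along than C2-C3, and at the transition state, C2-C3 is less advanced than C4-N5. As for its position, the blind forecast that the transition state would be central holds: the three forming and breaking bonds have made 48% of their change in bond order at the transition state, on average: by that measure (under 40% early, over 60% late) it is central; where it lies on the way, in per cent of the stretch, is another measure.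

How high is the saddle point? The calculation gives a barrier in electronic energy above the minimum at the reactant end of the path at ωB97M-V/def2-TZVP//B3LYP-D3(BJ)/def2-SVP in the gas phase that comes to 84.5 kcal/mol. The path itself shows a barrier in electronic energy above the minimum at the reactant end of the path at B3LYP-D3(BJ)/def2-SVP in the gas phase that comes to 83.0 kcal/mol. The blind forecast of 70.0 kcal/mol for the barrier in electronic energy above the minimum at the reactant end of the path at B3LYP-D3(BJ)/def2-SVP in the gas phase was 13.0 kcal/mol too low.

Do the three bonds change together or one after the other? The blind forecast that C4-N5 would change before C2-C3 along the path holds: along the path C2-C3 lags behind C4-N5. Bond by bond, C4-N5 is half changed at 47% of the stretch of the path in which the bonds change, C4-C3 is half changed at 56% of that stretch, and C2-C3 is half changed at 70% of that stretch.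

Is the path one stage or two? The blind forecast that the path would run in two stages does not hold: the path has a single stage.

Back on the path, the bonds to look at are C4-C3, C2-C3 and C4-N5. At 76% of the stretch of the path in which the bonds change the electronic energy at B3LYP-D3(BJ)/def2-SVP in the gas phase is 57.2 kcal/mol above the minimum at the reactant end of the path, with C4-C3 at 1.68 Å (bond order 0.91), C2-C3 at 1.78 Å (0.39), C4-N5 at 2.30 Å (0.03). The point at 76% of that stretch is not the path's end: its energy stands 64.1 kcal/mol above the minimum at the product end of the path. The step has a reaction energy of -6.9 kcal/mol in electronic energy between the minima at the two ends of the path at B3LYP-D3(BJ)/def2-SVP in the gas phase.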